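`[CH2:10]=[CH2:6].C[C:9](=[O:7])[O:1][OH:3]>>[CH2:10]1[CH2:6][O:3]1.C[C:9]([OH:7])=[O:1]`

`c1coc([CH:6]=[CH2:10])c1.C[C:9](=[O:7])[O:1][OH:3]>>c1coc([C@@H:6]2[CH2:10][O:3]2)c1.C[C:9]([OH:7])=[O:1]`

The pair shown is made of two reactions of a single class: from left to right as drawn, an epoxidation of an alkene by a peracid (the Prilezhaev reaction) each time.

The single change between the two structures is the group on C6: a hydrogen atom in the hydrogen member, a 2-furyl group in the 2-furyl member. The left-hand side of the hydrogen member holds ethene and peracetic acid; that of the 2-furyl member holds peracetic acid and an alkene that carries the 2-furyl group on one of its two carbons. The right-hand side of the hydrogen member holds oxirane and acetic acid. The right-hand side of the 2-furyl member holds acetic acid and an oxirane that carries the 2-furyl group. Oxirane is a three-membered ring of two carbons and one oxygen.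

In both members, C10-O3 and C6-O3 form and close this ring, and H3-O7 forms on the acid. O3-O1 breaks, and O3-H3 breaks. C10-C6 drops to a single bond, C9-O7 drops to a single bond, and O1-C9 rises to a double bond. The changed group sits directly on C6 on each side: on an alkene carbon on the left-hand side, on a ring carbon on the right-hand side, and in both cases on an atom whose bonds change.

Which member has the lower, that is the more negative, reaction energy is said only for differences above 1.0 kcal/mol; at neither level is a structure relaxed again: reactants and products stand as optimised at B3LYP-D3(BJ)/def2-SVP; gas phase and electronic energy are common to the four reaction energies; either member's reaction energy is a difference between the separate, relaxed molecules of the two sides: right-hand side less left-hand side. At B3LYP-D3(BJ)/def2-SVP the hydrogen member shows a reaction energy of -46.1 kcal/mol, the 2-furyl member one of -42.2 kcal/mol; the difference comes to 3.9 kcal/mol, and the lower value belongs to the hydrogen member. The hydrogen member has a reaction energy of -44.2 kcal/mol at B3LYP-D3(BJ)/def2-TZVP, the 2-furyl member one of -40.2 kcal/mol: the hydrogen member is lower in reaction energy by 4.0 kcal/mol. The 2-furyl member's reaction energy less the hydrogen member's equals the energy of an exchange on paper, in which the 2-furyl member's reaction runs forwards and the hydrogen member's backwards. The shifts from B3LYP-D3(BJ)/def2-SVP to B3LYP-D3(BJ)/def2-TZVP are +1.9 kcal/mol (the hydrogen member) and +2.0 kcal/mol (the 2-furyl member): the difference goes from +3.9 kcal/mol to +4.0 kcal/mol, a change of 0.1 kcal/mol. The count for this class covers 570 pairs built from 412 reactions: the median sizes are 2.9 kcal/mol for the shift of a reaction energy and 0.2 kcal/mol for the change of a difference; in eight pairs out of ten the change stays at 0.5 kcal/mol or less; a lower member is named at B3LYP-D3(BJ)/def2-SVP in 314 pairs; at B3LYP-D3(BJ)/def2-TZVP that member stays lower in 302, gives way in none, and the call is too close in 12; this pair is part of that count. Looking ahead to the next pair of this class, the difference at B3LYP-D3(BJ)/def2-TZVP can be put equal to the one at B3LYP-D3(BJ)/def2-SVP, a rule that is off by 0.5 kcal/mol or less eight times out of ten; in 302 of the 314 ranked pairs the lower member stays the same; the 0.2 kcal/mol of a difference compares with 2.9 kcal/mol for a reaction energy on its own: at least double; agreement between the two settings is counted; the accuracy of either level is a separate matter. The rule, applied to this pair, misses by 0.1 kcal/mol, within the 0.5 kcal/mol allowed; the hydrogen member stays the lower member, at B3LYP-D3(BJ)/def2-SVP and at B3LYP-D3(BJ)/def2-TZVP.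

How often such an estimate holds was counted on some computed cases of the class; for further cases it may hold less often.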